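What would somebody think on first seeing `COC(=O)[N-:8]/[N+:2](C)=[N:3]/C.Cl[C:9]#[CH:1]>>COC(=O)[N:8]1[N:2](C)[N:3](C)[C:9](Cl)=[CH:1]1`? To the forecaster, the anionic N8 should be the more nucleophilic end of the nitrogen chain, even with the ester group pulling on it.

The step drawn here, read from left to right, is a 1,3-dipolar cycloaddition of an azimine to an alkyne.

Partner A is `C/[N:3]=[N+:2](\C)[N-:8]C(=O)OC`, which bears N2, N3 and N8, and partner B is `[CH:1]#[C:9]Cl`, which bears C1 and C9.

The drawing itself settles a few things. N8 carries the ester group, N2 and N3 each carry a methyl group, C9 carries the chlorine and C1 a hydrogen. The new bonds N3-C9 and N8-C1 close a five-membered ring.

The forecaster reasoned that N8 should attack C1. It expected C1 to be open to attack and made electrophilic by polarisation of the triple bond. The forecaster thought that the methyl group on N3 and the chlorine on C9 would both hold back N3-C9. N8-C1 was therefore expected to be the shorter of the two forming bonds at the transition state, with N3-C9 the longer. For the height of the climb, the forecaster judged that this dipole should be a reactive one. It expected a penalty for bringing two molecules together to come on top of the intrinsic barrier. The forecaster concluded from those bond lengths and a strongly exergonic step that the transition state should be central.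

What has to be known before any of this can be tested? The first need is a saddle point that belongs to this step. The calculation finds a single imaginary frequency of 348i cm-1, and the path runs in one stage.

Next, the two new bonds, starting with the one at the attacking nitrogen. The saddle point has an N8-C1 distance of 2.11 Å at the transition state. The forecast of 2.15 Å for N8-C1 is 0.04 Å longer than the calculated value and counts as a hit.

What of the other bond? The optimised structure has an N3-C9 distance of 2.25 Å. The forecast of 2.35 Å for N3-C9 is 0.10 Å longer than the calculated value and counts as a hit.

A length means little without a reference, so the closed ring is the next thing to ask about. The product has an N8-C1 distance of 1.43 Å at the product end of the path and an N3-C9 distance of 1.40 Å.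

How far has the step come at the saddle point? That question needs a measure of bonding: the bond orders are of Wiberg's kind, in the IAO basis and the charges are IAO charges, at B3LYP-D3(BJ)/def2-SVP. The new bonds show a bond order of 0.28 for N3-C9 at the transition state and a bond order of 0.32 for N8-C1. The old framework stands at a bond order of 2.45 for C9-C1, a bond order of 1.40 for N3-N2 and a bond order of 1.23 for N2-N8. N3-C9 has covered 25% of the way to its product bond order, and N8-C1 has covered 31% of the way to its product bond order. On average the two forming bonds stand at 28% of their change in bond order. The blind forecast that the transition state would be central does not hold: this is an early transition state.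

Which way does electron density flow between the partners? The orbitals are the place to start. The gap from the HOMO of partner A to the LUMO of partner B at B3LYP-D3(BJ)/def2-SVP, 7.4 eV, is larger than the gap from the HOMO of partner B to the LUMO of partner A at B3LYP-D3(BJ)/def2-SVP, 5.5 eV. The charges give the direction: partner A has given up 0.05 e of charge at the transition state, and partner B has taken up 0.05 e of charge at the transition state.

That leaves the energies, and their terms must be fixed before a single one is quoted: barriers are counted from the separated molecules; unless something else is named they are given in free energy (low modes after Grimme, 1 M), in the gas phase, at ωB97M-V/def2-TZVP//B3LYP-D3(BJ)/def2-SVP.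

What does it cost to bend the two molecules into their saddle-point shapes? The electronic distortion energy of partner A at B3LYP-D3(BJ)/def2-SVP in the gas phase, 6.8 kcal/mol, is smaller than that of partner B, 10.8 kcal/mol.

What comes back from their contact? The calculation has an electronic interaction energy of -12.0 kcal/mol between the two distorted partners at the transition state at B3LYP-D3(BJ)/def2-SVP in the gas phase. The 6.8 kcal/mol of electronic energy to distort partner A, the 10.8 kcal/mol of electronic energy to distort partner B and the electronic interaction energy of -12.0 kcal/mol between them add up to the barrier of 5.6 kcal/mol in electronic energy above the separated molecules at B3LYP-D3(BJ)/def2-SVP in the gas phase.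

How much is released over the whole step? The answer is a reaction energy in free energy (low modes after Grimme, 1 M) between the separate, relaxed molecules of the two sides at ωB97M-V/def2-TZVP//B3LYP-D3(BJ)/def2-SVP in the gas phase that comes to -54.7 kcal/mol.

One question remains, the height of the climb itself, and here the calculation arrives at a barrier in free energy (low modes after Grimme, 1 M) above the separated molecules at ωB97M-V/def2-TZVP//B3LYP-D3(BJ)/def2-SVP in the gas phase that comes to 23.0 kcal/mol. The blind forecast of 22.0 kcal/mol for the barrier in free energy (low modes after Grimme, 1 M) above the separated molecules at ωB97M-V/def2-TZVP//B3LYP-D3(BJ)/def2-SVP in the gas phase lies 1.0 kcal/mol under the calculated value and counts as a hit.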